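In `C[N+:1](=[CH2:2])[N-:3]C(=O)C(F)(F)F.C/[CH:8]=[CH:4]/CO>>C[N:1]1[CH2:2][C@@H:4](CO)[C@H:8](C)[N:3]1C(=O)C(F)(F)F`, N1 carries a methyl group and a formal positive charge, C2 is a methylene end double-bonded to N1, and N3 carries a formal negative charge and the trifluoroacetyl group. On the alkene, C8 bears a methyl group and C4 bears a hydroxymethyl group. C2-C4 and N3-C8 form, while C2-N1 and C4-C8 each drop to a single bond. The product holds a five-membered ring. The step drawn here, read from left to right, is a 1,3-dipolar cycloaddition of an azomethine imine to an alkene.

The forecaster reasoned that delocalisation of the negative charge from N3 into the trifluoroacetyl carbonyl would leave the dipole somewhat less reactive. The alkyl and hydroxymethyl substituents should activate the alkene only weakly, so the orbital match should be ordinary. The methyl group on C8 should add some cost at N3-C8. For the energy of the whole step, the forecaster reasoned that trading two pi bonds for two sigma bonds would release much energy. It reasoned that lost delocalisation in the dipole would offset part of that gain. Partial loss of amide-type conjugation on N3 and eclipsing in the new ring should offset a further part. It concluded that the reaction would run downhill.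

From here on, unless the sentence names something else, read every energy as electronic energy at ωB97M-V/def2-TZVP on geometries from B3LYP-D3(BJ)/def2-SVP in the gas phase and every barrier as measured from the separated molecules. The exo transition state has a barrier of 11.5 kcal/mol at ωB97M-V/def2-TZVP//B3LYP-D3(BJ)/def2-SVP in the gas phase, in electronic energy, above the separated molecules. As for the height of this climb, the blind forecast of 20.0 kcal/mol for the barrier in electronic energy above the separated molecules at ωB97M-V/def2-TZVP//B3LYP-D3(BJ)/def2-SVP in the gas phase was 8.5 kcal/mol too high.

The same saddle point can be quoted at other levels. Level after level on the same structures (the saddle point and the minima on both sides, from B3LYP-D3(BJ)/def2-SVP), the barrier in electronic energy above the separated molecules in the gas phase reads 3.1 kcal/mol at B3LYP-D3(BJ)/def2-SVP, 13.8 kcal/mol at B3LYP/6-31G(d), 7.1 kcal/mol at M06-2X/6-31G(d), 9.5 kcal/mol at ωB97X-D/6-311+G(d,p) and 11.5 kcal/mol at ωB97M-V/def2-TZVP. The level that supplied the geometries serves as the reference for the shifts. Going from B3LYP-D3(BJ)/def2-SVP to B3LYP/6-31G(d)//B3LYP-D3(BJ)/def2-SVP, in electronic energy in the gas phase, raises the barrier, counted from the separated molecules, by 10.7 kcal/mol. Next, going from B3LYP-D3(BJ)/def2-SVP to M06-2X/6-31G(d)//B3LYP-D3(BJ)/def2-SVP, in electronic energy in the gas phase, raises the barrier, counted from the separated molecules, by 4.0 kcal/mol. Last, going from B3LYP-D3(BJ)/def2-SVP to ωB97X-D/6-311+G(d,p)//B3LYP-D3(BJ)/def2-SVP, in electronic energy in the gas phase, raises the barrier, counted from the separated molecules, by 6.4 kcal/mol.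

The remaining question is where the step leads. The path shows a reaction energy of -37.8 kcal/mol at ωB97M-V/def2-TZVP//B3LYP-D3(BJ)/def2-SVP in the gas phase, in electronic energy, between the minima at the two ends of the path. The geometry level yields a reaction energy of -34.2 kcal/mol at B3LYP-D3(BJ)/def2-SVP in the gas phase, in electronic energy, between the minima at the two ends of the path. The separated species give a reaction energy of -48.5 kcal/mol at ωB97M-V/def2-TZVP//B3LYP-D3(BJ)/def2-SVP in the gas phase, in electronic energy, between the separate, relaxed molecules of the two sides. The blind forecast of -33.0 kcal/mol for the reaction energy in electronic energy between the separate, relaxed molecules of the two sides at ωB97M-V/def2-TZVP//B3LYP-D3(BJ)/def2-SVP in the gas phase was 15.5 kcal/mol too high.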